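We begin with what the forecaster could see: the structures, the bonds that change, the level, the medium and the question asked, and no number of the calculation. So let us put the same drawing on the board and stand where it stood: `c1coc(/[CH:9]=[CH:4]/[CH:8]=[CH2:1])c1.CCC[CH:5]=[O:3]>>CCC[C@@H:5]1[C@@H:9](c2ccco2)[CH:4]=[CH:8][CH2:1][O:3]1`

The step drawn here, read from left to right, is a hetero-Diels-Alder reaction of a diene with a heterodienophile.

Here partner A is `[CH2:1]=[CH:8]/[CH:4]=[CH:9]/c1ccco1`, which bears C1, C4, C8 and C9, and partner B is `CCC[CH:5]=[O:3]`, which bears O3 and C5. Let us read the drawing slowly. C9 bears the furyl group, C1 is the methylene end of the diene, and C5 bears the propyl chain and is doubly bonded to O3. Two bonds form, C9-C5 and C1-O3. C5-O3 drops to a single bond, C9-C4 and C8-C1 drop to single bonds, and C4-C8 gains double-bond character. The ring of the product holds six atoms: C5, C9, C4, C8, C1 and O3.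

What would somebody make of this with only a pencil? The forecaster reasoned that an aldehyde carbonyl was a weak dienophile toward a hydrocarbon diene with no acid catalyst present. It expected the barrier to stand clearly above that of a carbon-carbon dienophile. It argued that the furyl group on C9 would push density into the diene terminus and lower the barrier somewhat. It expected the propyl chain on C5 to raise the barrier slightly. The forecaster also reasoned that the furyl group would make the transition state asynchronous. It took C9 for the nucleophilic terminus, probably mistakenly, since a donor on C9 should give that role to C1, and it expected the bond between C9 and the electrophilic carbon C5 to be the more advanced of the two. It pictured O3 engaging the remote terminus C1 only loosely at the saddle point. From this the forecaster guessed one figure for the barrier and one length for each forming bond. It expected a transition state central along the path.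

Now we turn to the calculation, and we take the geometry before any energy. The saddle point carries a single imaginary frequency of 552i cm-1, and along the path the bonds change in one stage. Let us look at the carbon-carbon contact. The optimised structure has C9-C5 at 2.16 Å at the transition state. The forecast of 2.05 Å for C9-C5 proved 0.11 Å too short, which counts as a hit. Across the ring, at the carbon-oxygen contact, the same structure has C1-O3 at 1.88 Å. The forecast of 2.40 Å for C1-O3 proved 0.52 Å too long. For a yardstick we write down the finished ring, with C9-C5 at 1.55 Å at the product end of the path and C1-O3 at 1.41 Å.

Lengths of two different kinds of bond are awkward to set side by side, so we change the ruler: charges are IAO charges and bond orders are Wiberg bond orders in the IAO basis, at B3LYP-D3(BJ)/def2-SVP. The forming bonds come out with a C9-C5 bond order of 0.40 at the transition state and a C1-O3 bond order of 0.46. Along the diene chain we read a C4-C8 bond order of 1.49, a C9-C4 bond order of 1.32 and a C8-C1 bond order of 1.37. The carbonyl shows a C5-O3 bond order of 1.40. How far have the forming bonds come? C9-C5 has covered 41% of the way to its product bond order, and C1-O3 has covered 47% of the way to its product bond order. The guess that C9-C5 would be the more advanced bond does not hold. The two forming bonds have made 44% of their change in bond order on average. As for the place of the saddle point on the path, the blind forecast that the transition state would be central holds: the transition state is central.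

Which way has charge moved by then? Partner A has given up 0.12 e of charge at the transition state, and partner B has taken up 0.12 e of charge at the transition state. Two atoms are worth tracking on the board: we have C1 with a charge of -0.28 e at the reactant end of the path beside C1 with a charge of -0.11 e at the transition state, and C5 with a charge of 0.28 e at the reactant end of the path beside C5 with a charge of 0.17 e at the transition state. And the frontier orbitals of the separate partners? The HOMO of partner A at -5.5 eV at B3LYP-D3(BJ)/def2-SVP and the LUMO of partner B at -0.7 eV at B3LYP-D3(BJ)/def2-SVP form one pairing. The gap from the HOMO of partner B to the LUMO of partner A at B3LYP-D3(BJ)/def2-SVP, 5.4 eV, is larger than the gap from the HOMO of partner A to the LUMO of partner B at B3LYP-D3(BJ)/def2-SVP, 4.9 eV.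

Now for energies, and the convention goes on the board: unless the sentence names something else, read every energy as electronic energy at ωB97X-D/def2-SVP on geometries from B3LYP-D3(BJ)/def2-SVP in the gas phase and every barrier as measured from the separated molecules. What does it cost to bend the partners into place? The electronic distortion energy of partner A at B3LYP-D3(BJ)/def2-SVP in the gas phase, 27.9 kcal/mol, is larger than that of partner B, 13.5 kcal/mol. Once bent, they meet with an electronic interaction energy of -17.9 kcal/mol between the two distorted partners at the transition state at B3LYP-D3(BJ)/def2-SVP in the gas phase. The end point of the step stands at a reaction energy of -26.2 kcal/mol in electronic energy between the separate, relaxed molecules of the two sides at ωB97X-D/def2-SVP//B3LYP-D3(BJ)/def2-SVP in the gas phase.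

That leaves the climb itself. One figure for it is a barrier of 23.6 kcal/mol in electronic energy above the separated molecules at B3LYP-D3(BJ)/def2-SVP in the gas phase. Our reference figure is a barrier of 26.4 kcal/mol in electronic energy above the separated molecules at ωB97X-D/def2-SVP//B3LYP-D3(BJ)/def2-SVP in the gas phase. The blind forecast of 28.0 kcal/mol for the barrier in electronic energy above the separated molecules at ωB97X-D/def2-SVP//B3LYP-D3(BJ)/def2-SVP in the gas phase proved 1.6 kcal/mol too high, which counts as a hit. This step's numbers are for its exo transition state, which lies above the endo one.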